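Which bonds change when this furan compound with a chlorine on a two-bonded carbon reacts, and how high is its barrier?

Begin with the groups that sit on the two reacting carbons in `c1coc([CH2:3][C:4][Cl:8])c1>>c1coc(/[CH:3]=[CH:4]\[Cl:8])c1`. The step drawn here, read from left to right, is a 1,2-shift of hydrogen in a singlet carbene.

On the left, C4 is bonded to Cl8 and to C3, and to nothing else: two bonds, no hydrogen, no formal charge. Chlorine is the one group on C4. Its neighbour C3 is a methylene carbon. It bears two hydrogens, one of them named H3, and its other two bonds go to C4 and to a carbon of the furan ring. That ring carbon is bonded directly to the ring oxygen, which puts the oxygen two bonds away from C3. So the furan ring is the group on C3, and chlorine is the group on C4.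

The furan ring has five atoms, four carbons and one oxygen. It is drawn alike on both sides of the arrow. None of its atoms carries a label, and none of its bonds stands among those that change.

Now turn to H3, which starts on C3 and ends on C4. The H3-C3 bond breaks. The H3-C4 bond forms in the same step. So one bond to hydrogen is lost and one is made, and reactant and product hold the same atoms. C3-C4, drawn as a single bond in the reactant, rises to a double bond. Cl8 is drawn on C4 by a single bond on both sides of the arrow.

The product `[Cl:8]/[CH:4]=[CH:3]\c1ccco1` is an alkene: C3 now bears one hydrogen and the furan ring, and C4 bears the former H3 and Cl8.

Both barriers count from the reactant at its lowest located minimum, at B3LYP-D3(BJ)/def2-SVP, with geometries and harmonic frequencies of that level, as an ideal gas at 298.15 K and 1 atm; in this class one molecule passes through the saddle point. A Gibbs free energy of activation adds to the electronic barrier the changes in zero-point energy, thermal enthalpy and, times minus the temperature, entropy. In electronic energy 6.4 kcal/mol, in free energy 5.6 kcal/mol: this reaction's correction comes to -0.8 kcal/mol. In the 117 reactions counted for this class the median correction is -1.6 kcal/mol, four in five from -2.6 kcal/mol to -0.8 kcal/mol; here it lies at the upper end of that range. For a further reaction of the class: its electronic barrier less 1.6 kcal/mol, margin 1.0 kcal/mol: enough in at least four of five counted reactions. What the median correction gives here, 4.8 kcal/mol, misses the computed 5.6 kcal/mol by 0.8 kcal/mol: inside the margin.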